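How high is the barrier when the substrate meets the methyl acrylate?

The reaction as drawn: `c1c2c(ccc1)oc(c2)[C@@H](C)NC(C[C:7]1Cc2ccccc2C1)=O.C(OC)([CH:4]=[CH2:1])=O>>C(C(N[C@H](C)c1cc2c(cccc2)o1)=O)[C:7]1([CH2:1][CH:4]C(OC)=O)Cc2ccccc2C1`

What happens here is an addition of a carbon radical to an alkene with an acceptor group.

Which bonds change? C7-C1 forms, and C1-C4 drops to a single bond.

What sits on the reacting atoms? C7 is a ring carbon of the substrate and bears the unpaired electron as drawn. Its three carbon neighbours are two ring methylene groups and the side-chain methylene beside the amide carbonyl. C1 is the methylene end of the alkene, and the ester group stands on C4. In the product, C4 bears the unpaired electron, right beside that ester group.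

How far apart are C7 and C1 at the transition state, and how much has C1-C4 stretched? The computed structure shows C7-C1 measuring 2.28 Å at the saddle and C1-C4 at 1.35 Å at the saddle point.

What do those lengths stand beside? The double bond of the methyl acrylate is one comparison: C1-C4 at 1.32 Å at the start of the path. The other comparison is the single-bonded structure, with a C1-C4 distance of 1.48 Å at the product end and C7-C1 at 1.55 Å at the path's end.

Now the energy: how high is the climb? For what comes next, gas-phase free energy (Grimme's treatment of low modes, at 298 K and 1 atm) is meant, counted from the complex of the two partners. Behind both geometries and energies stands OrbMol v2, a neural network potential. The computation returns an 11.9 kcal/mol barrier. A single conformer and arrangement of the partners was followed, and a lower one is not ruled out.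

And what of the product side? Next comes a -13.4 kcal/mol reaction energy, from one end of the path to the other. The potential was fitted to ωB97M-V/def2-TZVPD.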